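A: How high is the barrier for turning each of these molecules about its central bond, and how do the barriers rank?

B: The source of both geometries and energies is a neural network potential, OrbMol v2. Let us read the drawings before we come to the energies.

A: The first is `FC(F)(c1cc(n2[c:6]([nH:8]1)[c:2](-[c:5]1[cH:7][nH]c3cccc[c:3]13)[c:4](C(F)(F)F)n2)=O)F`, compound P. C2-C5 joins a five-membered ring, fused to a six-membered ring, to the five-membered ring of an indole. The six-membered ring carries a carbonyl oxygen and a trifluoromethyl group, and its nitrogen bearing H8 is bonded to C6.

B: Of the four atoms beside the axis of compound P, C3 belongs to a fused ring, C7 bears a hydrogen, C6 belongs to a fused ring and C4 bears a trifluoromethyl group. At the top of the barrier C6 of compound P faces C7 and C4 faces C3. Where C6 of compound P passes C7, H8···H7 closes to 1.73 Å at the top of the barrier. The angle between the two ring planes of compound P goes from about 50° in the starting form to 4° at the top of the barrier and to about 50° in the final form.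

A: The second is `FC(c1cc(n2n[c:14]([C:15](F)(F)F)[c:13](-[c:10]3[cH:12]ccc4[c:17]3cccc4)[c:9]2[nH:16]1)=O)(F)F`, compound Q. C13-C10 ties a five-membered ring to a naphthalene, and that five-membered ring shares an edge with a six-membered ring holding a carbonyl oxygen and a trifluoromethyl group.

B: Of the four atoms beside the axis of compound Q, C17 belongs to a fused ring, C12 bears a hydrogen, C9 belongs to a fused ring and C14 bears a trifluoromethyl group. In the flat form of compound Q C9 lines up with C12, and C14 with C17. Where C9 of compound Q passes C12, H16···H12 closes to 1.73 Å at the top of the barrier. In the starting form the angle between the two ring planes of compound Q is about 65°, at the top of the barrier 6°, in the final form about 65°. C14-C15 of compound Q turns as well on the way.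

A: The third is `c1c[c:19]2c(n[c:18]([O:22]C(C)(C(=O)O)C)[n:25]2-[c:24]2[c:21]3ccccc3c(c[cH:23]2)C2CC2)cn1`, compound R. N25-C24 links a nitrogen of an imidazole, fused to a pyridine, to a naphthalene with a cyclopropyl group opposite C24 in the same ring. O22 leads on to a carbon bearing methyl groups and a carboxylic acid group.

B: Around N25-C24 of compound R, C18 bears an ether oxygen, C19 belongs to a fused ring, C21 belongs to a fused ring and C23 bears a hydrogen. Going through the plane brings C18 of compound R past C23 and C19 past C21. Where C18 of compound R passes C23, the nearest approach is O22···H23 at 2.08 Å. The twist of one ring against the other of compound R goes from about 70° in the starting form to 21° at the top of the barrier and to about 65° in the final form.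

A: Each shows a biaryl-type turn through the plane. What do the energies give?

B: The potential was trained to match ωB97M-V with def2-TZVPD. Here is how to read the figures. The zero is the first minimum, with gas-phase electronic energy. The first figure is a 13.9 kcal/mol barrier for compound P. One starting conformer of each molecule was followed. End minus start of compound P is 0.1 kcal/mol, too little to call one the lower. Next comes a saddle point 23.5 kcal/mol above the start for compound Q. The end minus the start of compound Q is 0.1 kcal/mol, too little to call one the lower. The last entry is a 29.1 kcal/mol barrier for compound R. End minus start of compound R comes to 0.5 kcal/mol, and the two count as level. Each molecule has one located transition state here, and more may exist.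

A: And the ranking I asked for?

B: From the lowest barrier to the highest the order is compound P, compound Q, compound R.

A: One word of care on that order, please.

B: These are different molecules, so a gap in barrier need not come from the axis alone.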